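`C[Si](C)(C)/[CH:7]=[CH:1]/[CH2:6][B:5](F)F`

B5-C7 forms and B5-C6 breaks, as the labelled reaction shows: `C[Si](C)(C)/[CH:7]=[CH:1]/[CH2:6][B:5](F)F>>C[Si](C)(C)[C@H:7]([CH:1]=[CH2:6])[B:5](F)F`. As drawn, from left to right, this step is a 1,3-borotropic shift of an allylboron compound.

The reactant is a neutral organoborane built on an unbranched chain of three carbon atoms, C6, C1 and C7. C6 is a methylene carbon that bears B5, and B5 carries two fluorine atoms, which makes it a three-coordinate difluoroboryl group. C1 bears one hydrogen and is joined to C6 by a single bond and to C7 by a double bond. C7 bears one hydrogen and a trimethylsilyl group. The double bond is drawn trans, with the silyl group and C6 on opposite sides.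

Reading across to the product, the boron atom has changed its carbon. B5-C7 forms at the carbon that carries silicon, and B5-C6 breaks at the methylene carbon. One bond thus forms and one breaks. Two further bonds change within the chain: C6-C1 rises to a double bond, and C1-C7 drops to a single bond. The reacting atoms are therefore four: B5, C6, C1 and C7.

The other groups travel with these atoms. Both fluorine atoms remain on boron, the three methyl groups remain on silicon, and the trimethylsilyl group remains on C7. C1 keeps its single hydrogen, and C6 keeps its two hydrogens and ends as a terminal methylene group. In the product, C7 bears four different groups: a hydrogen, the trimethylsilyl group, the difluoroboryl group and the vinyl group made up of C1 and C6. C7 is thus a stereocentre, drawn in one configuration, whereas the reactant as drawn has no stereocentre. Boron is three-coordinate on both sides of the arrow. Reactant and product are isomers: one molecule goes in and one molecule comes out.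

At B3LYP-D3(BJ)/def2-SVP in the gas phase: electronic energies, counted from the minimum at the reactant end of the path; a bond's progress is the share made of its change in Wiberg bond order between the path's two ends. The step has a barrier of 29.1 kcal/mol and a reaction energy of -4.4 kcal/mol. The saddle point in numbers: B5-C7 1.82 Å (bond order 0.54) and B5-C6 1.84 Å (bond order 0.53). There the two forming and breaking bonds have come 49% of their way on the mean; in its class, 135 steps computed alike, the median is 54% and eight of ten lie between 49% and 59%: this step lies at the lower edge of that span, within a point of its end. Of these steps the half with a reaction energy of +4.5 kcal/mol or under has its saddle points at a median of 52%, the other half at 54%: 2 points apart, the less uphill half the less far along, but step by step the tie is weak (a correlation of +0.49 between reaction energy and progress; under +0.50): in this class the two halves do not part clearly; this step is of the less uphill half. Three classes, computed alike and ordered by their median reaction energies, each with that median and, behind it, the median of how far the bonds have come at its saddle points: 32 steps of the kind a 1,3-dipolar cycloaddition of a nitrile ylide to a nitrile: -57.0 kcal/mol, 23%; 53 steps of the kind a [2+2] cycloaddition of a ketene with an alkene to a cyclobutanone: -28.4 kcal/mol, 41%; this step's own class, 135 steps: +4.5 kcal/mol, 54%. On a next step of this step's class allow for 5 points to either side of the class's median: eight of ten or more of its steps lie within that.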